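`C[N@@+:6](c1ccccc1)([CH2:7][C:1]#[CH:8])[O-:5]>>C[N:6](c1ccccc1)[O:5][CH:8]=[C:1]=[CH2:7]`

`COC(=O)C[N@@+:6](C)([CH2:7][C:1]#[CH:8])[O-:5]>>COC(=O)C[N:6](C)[O:5][CH:8]=[C:1]=[CH2:7]`

The two reactions drawn here belong to one class: read from left to right, each is a [2,3] shift of propargylamine N-oxides to O-allenyl hydroxylamines.

The single change between the two structures is the group on N6: the phenyl member carries a phenyl ring there, and the (methoxycarbonyl)methyl member carries a methylene unit that bears a methyl ester. The rest of the two reactants is drawn alike. N6 has a formal positive charge and four substituents: the varied group, a methyl group, the oxygen O5 with its formal negative charge, and a propargyl chain attached through its methylene carbon C7. Along that chain, C7 is bonded to C1, and C1 is triple-bonded to the terminal carbon C8. In both reactions C8-O5 forms and C7-N6 breaks. C1-C7 rises to a double bond, and C8-C1, triple in the reactant, is a double bond in the product. The varied group therefore sits directly on an atom that loses a bond, and it stays attached to N6 throughout. Each product is a neutral hydroxylamine: N6 bears the methyl group, the varied group and O5, and O5 carries an allenyl group running through C8, C1 and C7.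

Both kinds of energy rest on the geometries computed at B3LYP-D3(BJ)/def2-SVP, and the harmonic frequencies are computed there too; the numbers compared are barriers at B3LYP-D3(BJ)/def2-SVP in the gas phase; the zero of both barriers is the reactant at its lowest located minimum; gaps of 1.0 kcal/mol or less are left uncalled; zero-point-corrected means that the zero-point energy of the harmonic vibrations is added to the electronic energy. The barriers in electronic energy are 12.6 kcal/mol for the phenyl member and 15.8 kcal/mol for the (methoxycarbonyl)methyl member; the gap is 3.2 kcal/mol, and the lower barrier is the phenyl member's. For the phenyl member the barrier in the zero-point-corrected energy is 10.9 kcal/mol, for the (methoxycarbonyl)methyl member it is 14.1 kcal/mol, a gap of 3.2 kcal/mol with the phenyl member as the lower. The barriers move by -1.7 kcal/mol for the phenyl member and by -1.7 kcal/mol for the (methoxycarbonyl)methyl member between electronic energy and the zero-point-corrected energy: taken as the (methoxycarbonyl)methyl member's barrier less the phenyl member's, the gap is +3.2 kcal/mol before the change and after, the same to the tenth. Among 46 counted pairs that 36 reactions of the class form, barriers move by 1.7 kcal/mol in the median, gaps by 0.1 kcal/mol, each taken without its sign; in eight of ten pairs the gap moves by 0.1 kcal/mol at most; of the 18 pairs with a called gap in electronic energy the order is the same in the zero-point-corrected energy for 16, the other way round for none and too close to call for 2; this pair is among those counted. As for a further pair of this class, carry the gap over from electronic energy to the zero-point-corrected energy unchanged and allow 0.1 kcal/mol, which covers eight cases of ten; against a gap's 0.1 kcal/mol, a barrier's own median move is 1.7 kcal/mol: twice as much or more; these numbers are on the change of the kind of energy alone, not on how true the harmonic treatment is. Here the gap moves by 0.0 kcal/mol, which is within the allowance of 0.1 kcal/mol; the order of the two holds, with the phenyl member the lower in electronic energy as in the zero-point-corrected energy.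

How often such an estimate holds was counted on some computed cases of the class; for further cases it may hold less often.

The electronic barriers are better taken from ωB97M-V/def2-TZVP, which on the same geometries gives 22.6 kcal/mol for the phenyl member and 24.6 kcal/mol for the (methoxycarbonyl)methyl member.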